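`C[CH2:7][C@H:5](CCC#N)[N+:3](C)(C)[O-:1]`

Watch three bonds, H7-O1, H7-C7 and C5-N3, as you read this reaction: `C[CH2:7][C@H:5](CCC#N)[N+:3](C)(C)[O-:1]>>C/[CH:7]=[CH:5]\CCC#N.C[N:3](C)[OH:1]`. As drawn, from left to right, this step is a Cope elimination. Which of the three are made and which are broken? H7-O1 forms, while H7-C7 and C5-N3 break. What do you have on the left? You have one molecule, an amine oxide. N3 carries a formal positive charge and bears two methyl groups, O1 and C5, and O1 carries a formal negative charge. Now look at C5. It is a stereocentre, with one hydrogen, N3, C7 and a cyanoethyl chain. Its neighbour C7 holds H7, a second hydrogen and a methyl group. And what do you have on the right? You have two neutral molecules. H7 passes from C7 to O1, and that oxygen becomes the hydroxyl group of dimethylhydroxylamine. In the other product, C7-C5 rises to a double bond. C7 bears the methyl group, C5 bears the cyanoethyl chain, and the drawing puts these two cis across that double bond. Each barrier stands above the reactant at its lowest located minimum; one level serves throughout, B3LYP-D3(BJ)/def2-SVP, and the energies are electronic; the geometries are those optimised in the gas phase, and a solvent model enters by single-point energies on them. This step has a barrier of 18.4 kcal/mol in the gas phase and one of 24.2 kcal/mol in a conductor-like polarizable continuum model of acetonitrile: the change of medium shifts the barrier by +5.8 kcal/mol. Across the 86 steps counted in this class, the median of the shifts is +4.5 kcal/mol, and +2.5 kcal/mol to +5.6 kcal/mol is the span of eight in ten; this step is one of the counted; it lies above that span. Turning to a further step of this class, the estimate of the barrier in the conductor-like model of acetonitrile is the value in the gas phase plus 4.5 kcal/mol; the margin that goes with the estimate is 2.0 kcal/mol (so far does the span reach from its median); what the margin covers is the shift's spread among the counted steps, not a model's error. Worked through for this step, 18.4 kcal/mol plus 4.5 kcal/mol equals 22.9 kcal/mol, and the calculation in the conductor-like model of acetonitrile has 24.2 kcal/mol, so that 1.3 kcal/mol lies between the two, inside the margin; without the 4.5 kcal/mol of the rule the gap is 5.8 kcal/mol; the margin goes by the span's longer side, so a step past the end that lies nearer the median may still be inside it. On the same geometries the more reliable ωB97M-V/def2-TZVP gives this step a gas-phase barrier of 29.6 kcal/mol.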